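Look at what sits on the reacting atoms in `FC(F)(F)c1cccc(C[C:9]#[CH:5])c1.C[BH:3]C>>C[B:3](C)/[CH:5]=[CH:9]/Cc1cccc(C(F)(F)F)c1`. What do you find at the alkyne? C5 is the end carbon and carries one hydrogen. C9 is its neighbour in the triple bond, and it carries the methylene group that links the alkyne to the benzene ring. That ring bears a trifluoromethyl group, with one ring carbon between that group and the methylene. And on the other partner? Boron, B3, carries two methyl groups and one hydrogen, H3.

Now compare the two sides of the drawing. On the right, B3 sits on C5 and the former H3 sits on C9, and the carbon-carbon triple bond of the left side is drawn as a double bond. Which bonds have to change? C5-B3 forms, C9-H3 forms and B3-H3 breaks: two bonds form and one breaks.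

The step drawn here, read from left to right, is a hydroboration of an alkyne by a free monomeric borane, boron and hydrogen adding to one side over four centres.

Where do the geometries come from? The saddle point and the minima on both sides were optimised at B3LYP-D3(BJ)/def2-SVP in gas phase, and every other level you meet here is a single point on those geometries. That leaves three open questions for you. How high is the barrier? How far does that number differ from level to level? And what does the reaction energy come to at each level?

You need one convention for all the numbers: energies are given in electronic energy at B3LYP-D3(BJ)/def2-SVP in the gas phase and a barrier is counted from the complex of the two partners, unless something else is named.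

Take the shifts one level at a time. For the opening case, in electronic energy in the gas phase, the change from B3LYP-D3(BJ)/def2-SVP to B3LYP-D3(BJ)/def2-TZVP//B3LYP-D3(BJ)/def2-SVP raises the barrier, counted from the complex of the two partners, by 2.7 kcal/mol. Turn to the next level, and in electronic energy in the gas phase, the change from B3LYP-D3(BJ)/def2-SVP to ωB97X-D/def2-SVP//B3LYP-D3(BJ)/def2-SVP lowers the barrier, counted from the complex of the two partners, by 1.3 kcal/mol. For the third level, in electronic energy in the gas phase, the change from B3LYP-D3(BJ)/def2-SVP to ωB97X-D/6-311+G(d,p)//B3LYP-D3(BJ)/def2-SVP raises the barrier, counted from the complex of the two partners, by 1.5 kcal/mol.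

What are the barriers themselves? Your reference is a barrier of 5.9 kcal/mol at B3LYP-D3(BJ)/def2-SVP in the gas phase, in electronic energy, above the complex of the two partners. In the same order of levels, the first single point gives a barrier of 8.6 kcal/mol at B3LYP-D3(BJ)/def2-TZVP//B3LYP-D3(BJ)/def2-SVP in the gas phase, in electronic energy, above the complex of the two partners. Next stands a barrier of 4.6 kcal/mol at ωB97X-D/def2-SVP//B3LYP-D3(BJ)/def2-SVP in the gas phase, in electronic energy, above the complex of the two partners. The third single point gives a barrier of 7.4 kcal/mol at ωB97X-D/6-311+G(d,p)//B3LYP-D3(BJ)/def2-SVP in the gas phase, in electronic energy, above the complex of the two partners.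

Now the reaction energies, on the way to `CB(C)/C=C/Cc1cccc(C(F)(F)F)c1`. Your reference here is a -48.5 kcal/mol reaction energy at B3LYP-D3(BJ)/def2-SVP in the gas phase, in electronic energy, between the minima at the two ends of the path. The first single point gives a -46.1 kcal/mol reaction energy at B3LYP-D3(BJ)/def2-TZVP//B3LYP-D3(BJ)/def2-SVP in the gas phase, in electronic energy, between the minima at the two ends of the path. Next stands a -50.1 kcal/mol reaction energy at ωB97X-D/def2-SVP//B3LYP-D3(BJ)/def2-SVP in the gas phase, in electronic energy, between the minima at the two ends of the path. The third single point gives a -47.6 kcal/mol reaction energy at ωB97X-D/6-311+G(d,p)//B3LYP-D3(BJ)/def2-SVP in the gas phase, in electronic energy, between the minima at the two ends of the path.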